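Which number is the barrier of this step, when one saddle point can be quoted in several ways?

Good question, and we start from the bonds. Here is the step as drawn: `CC(C)/[CH:1]=[S+:8]/[O-:6].C[C:3](C)=[CH2:4]>>CC(C)[C@@H:1]1[S:8][O:6][C:3](C)(C)[CH2:4]1`. Look at the labels on both sides. C1-C4 is a new bond and O6-C3 is a new bond, so two bonds form. C1-S8 drops to a single bond, and C4-C3 drops to a single bond. The product has a ring of five atoms, which you can walk round as C1, S8, O6, C3 and C4. The isopropyl group stays on C1, and the two methyl groups stay on C3.

The step drawn here, read from left to right, is a 1,3-dipolar cycloaddition of a sulfine (a thiocarbonyl oxide) to an alkene.

Now keep three questions in view as we go. How high does the saddle point stand above the two separated molecules? What happens to that height as each term of the energy comes in? And where does the path end once the new ring is closed? Each answer is a number only once we have said what kind of energy it is and where it is counted from, so let us agree on that before anything else.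

The level is ωB97M-V/def2-TZVP//B3LYP-D3(BJ)/def2-SVP in the gas phase and the energies are given in electronic energy, unless something else is named; a barrier is counted from the separated molecules.

Begin with the bare quantity. The saddle point of this step has a 17.2 kcal/mol barrier in electronic energy above the separated molecules at ωB97M-V/def2-TZVP//B3LYP-D3(BJ)/def2-SVP in the gas phase. That is our reference, and everything that comes next belongs to the same saddle point with another term in the energy.

The first term to bring in is zero-point energy, and with it the step shows an 18.6 kcal/mol barrier in electronic energy with zero-point energy above the separated molecules at ωB97M-V/def2-TZVP//B3LYP-D3(BJ)/def2-SVP in the gas phase. Put as a shift, going from electronic energy to electronic energy with zero-point energy at B3LYP-D3(BJ)/def2-SVP in the gas phase raises the barrier, counted from the separated molecules, by 1.4 kcal/mol. Enthalpy is the next stop, where the calculation has an 18.0 kcal/mol barrier in enthalpy above the separated molecules at ωB97M-V/def2-TZVP//B3LYP-D3(BJ)/def2-SVP in the gas phase. Going from electronic energy to enthalpy at B3LYP-D3(BJ)/def2-SVP in the gas phase moves the barrier, counted from the separated molecules, by 0.8 kcal/mol, which counts as about the same.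

Now watch the numbers closely. With harmonic vibrations the saddle point carries a 31.0 kcal/mol barrier in free energy (harmonic, 1 atm) above the separated molecules at ωB97M-V/def2-TZVP//B3LYP-D3(BJ)/def2-SVP in the gas phase. Going from electronic energy to free energy (harmonic, 1 atm) at B3LYP-D3(BJ)/def2-SVP in the gas phase raises the barrier, counted from the separated molecules, by 13.8 kcal/mol.

You may ask at this point how the soft vibrations are handled. The treatment of low modes after Grimme places each vibration's entropy between that of a harmonic oscillator and that of a free rotor, closer to the rotor the softer the vibration, while zero-point energy and enthalpy stay harmonic. Applied to this saddle point, that treatment brings a 31.5 kcal/mol barrier in free energy (low modes after Grimme, 1 atm) above the separated molecules at ωB97M-V/def2-TZVP//B3LYP-D3(BJ)/def2-SVP in the gas phase. Going from electronic energy to free energy (low modes after Grimme, 1 atm) at B3LYP-D3(BJ)/def2-SVP in the gas phase raises the barrier, counted from the separated molecules, by 14.3 kcal/mol.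

One choice remains, the standard state, which we now move from a pressure to a concentration. Harmonic vibrations in that standard state lead to a 29.1 kcal/mol barrier in free energy (harmonic, 1 M) above the separated molecules at ωB97M-V/def2-TZVP//B3LYP-D3(BJ)/def2-SVP in the gas phase. Going from electronic energy to free energy (harmonic, 1 M) at B3LYP-D3(BJ)/def2-SVP in the gas phase raises the barrier, counted from the separated molecules, by 11.9 kcal/mol. With the low modes after Grimme, the same standard state leads to a 29.6 kcal/mol barrier in free energy (low modes after Grimme, 1 M) above the separated molecules at ωB97M-V/def2-TZVP//B3LYP-D3(BJ)/def2-SVP in the gas phase. Going from electronic energy to free energy (low modes after Grimme, 1 M) at B3LYP-D3(BJ)/def2-SVP in the gas phase raises the barrier, counted from the separated molecules, by 12.4 kcal/mol.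

Whenever you quote one of these figures, quote its kind of energy with it. Last, where does the path lead? The path ends with a reaction energy in electronic energy between the minima at the two ends of the path at ωB97M-V/def2-TZVP//B3LYP-D3(BJ)/def2-SVP in the gas phase that comes to -32.1 kcal/mol. The calculation also has a reaction energy in electronic energy between the minima at the two ends of the path at B3LYP-D3(BJ)/def2-SVP in the gas phase that comes to -37.0 kcal/mol.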